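I start with what is drawn. The dipole is `[CH:6]#[N+:5][O-:4]`: C6 carries one hydrogen, N5 sits in the middle with a plus charge, O4 at the end with a minus charge. The alkene is `[CH2:7]=[C:8](CC)C(=O)OC`. C7 is a bare methylene end. C8 carries an ethyl group and a methyl ester group. In the product `CC[C@@:8]1(C(=O)OC)[CH2:7][CH:6]=[N:5][O:4]1` I see a ring of five atoms. C6-C7 forms. O4-C8 forms. So C8 ends up with four non-hydrogen neighbours, and the oxygen of the dipole sits on it.

How high is the climb? The forecaster reasoned that the ester next to the double bond should speed the addition somewhat. It reasoned that the ethyl and ester groups on C8 would hamper the incoming oxygen. One would then expect a barrier a little above that of the parent dipole with a plain terminal alkene, near the middle of the usual range for such additions. For the reaction energy, the forecaster argued that trading two pi bonds for two sigma bonds should release a great deal. It thought that the new quaternary carbon and the ester's lost conjugation would trim the release.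

Now I need numbers, and a convention: what follows is electronic energy at ωB97M-V/def2-TZVP on geometries from B3LYP-D3(BJ)/def2-SVP in the gas phase wherever nothing else is named, with each barrier counted from the separated molecules. The saddle point, a ring of five reacting atoms with the ester carbonyl group s-cis to the reacting double bond, comes with a barrier of 11.4 kcal/mol in electronic energy above the separated molecules at ωB97M-V/def2-TZVP//B3LYP-D3(BJ)/def2-SVP in the gas phase. On the climb: the blind forecast of 12.0 kcal/mol for the barrier in electronic energy above the separated molecules at ωB97M-V/def2-TZVP//B3LYP-D3(BJ)/def2-SVP in the gas phase was 0.6 kcal/mol too high, which counts as a hit. The product side gives a reaction energy of -48.4 kcal/mol in electronic energy between the separate, relaxed molecules of the two sides at ωB97M-V/def2-TZVP//B3LYP-D3(BJ)/def2-SVP in the gas phase. The blind forecast of -44.0 kcal/mol for the reaction energy in electronic energy between the separate, relaxed molecules of the two sides at ωB97M-V/def2-TZVP//B3LYP-D3(BJ)/def2-SVP in the gas phase was 4.4 kcal/mol too high.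

Next question: which kind of energy? I step along. With vibrations at rest I get a barrier of 12.8 kcal/mol in electronic energy with zero-point energy above the separated molecules at ωB97M-V/def2-TZVP//B3LYP-D3(BJ)/def2-SVP in the gas phase. Then comes a barrier of 11.8 kcal/mol in enthalpy above the separated molecules at ωB97M-V/def2-TZVP//B3LYP-D3(BJ)/def2-SVP in the gas phase. The same saddle point then has a barrier of 23.9 kcal/mol in free energy (harmonic, 1 atm) above the separated molecules at ωB97M-V/def2-TZVP//B3LYP-D3(BJ)/def2-SVP in the gas phase. Treating the soft vibrations differently, I find a barrier of 24.1 kcal/mol in free energy (low modes after Grimme, 1 atm) above the separated molecules at ωB97M-V/def2-TZVP//B3LYP-D3(BJ)/def2-SVP in the gas phase. The standard state of a free energy for dissolved species fixes each one at a concentration of one mole per litre, where the gas convention fixes a pressure of one atmosphere. With that change the calculation has a barrier of 22.0 kcal/mol in free energy (harmonic, 1 M) above the separated molecules at ωB97M-V/def2-TZVP//B3LYP-D3(BJ)/def2-SVP in the gas phase.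

Last question: from where do I count? The two partners can form a complex before they react. From that zero the step shows a barrier of 15.7 kcal/mol in electronic energy above the complex of the two partners at ωB97M-V/def2-TZVP//B3LYP-D3(BJ)/def2-SVP in the gas phase. In free energy the same zero gives a barrier of 18.7 kcal/mol in free energy (harmonic, 1 atm) above the complex of the two partners at ωB97M-V/def2-TZVP//B3LYP-D3(BJ)/def2-SVP in the gas phase.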